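I start with what the forecaster could see: the structures, the bonds that change, the level and the medium. It could see no number of the calculation. Here is the step as drawn: `C(CCN1C(=O)c2ccccc2C1=O)c1cc(CC)c(n[c:9]1[O-:5])C.[CH3:6][Br:2]>>c1(C)n[c:9]([O:5][CH3:6])c(CCCN2C(=O)c3ccccc3C2=O)cc1CC.[Br-:2]`. The step is an SN2 attack on an alkyl halide by an aryloxide. The anion carries its formal charge on O5, and O5 sits on ring atom C9. A ring nitrogen stands next to C9. The other partner is bromomethane. O5-C6 forms. C6-Br2 breaks.

Now the forecaster's reasoning. The forecaster pictured O5 coming in at C6 opposite Br2. It reasoned that the methyl carbon was open to attack. It reasoned that the charge on O5 was spread into the ring and onto the ring nitrogen. That oxygen should be a softer nucleophile than a localised oxygen anion. That should raise the barrier. The forecaster thought the alkyl groups would help a little. Bromide should be a good leaving group. It expected a clearly exothermic step. It expected that release of energy to stay moderate because the anion was stabilised. The forecaster concluded with one figure for the barrier.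

The same release of energy should give a moderately early transition state. It expected C6-Br2 to be clearly stretched there. It expected O5-C6 to remain long, since the spread charge should keep the oxygen fairly far out. It thought that distance would have a limit, because the leaving group would also have to be displaced.

Now I turn to the calculation. Both geometries and energies rest on the neural network potential OrbMol v2. The scale is gas-phase electronic energy, from the complex of both partners, save where noted. How high is the climb? The calculation shows a barrier that comes to 10.4 kcal/mol. The blind guess of 13.0 kcal/mol for the barrier lay 2.6 kcal/mol too high. A single starting conformer lies behind the barrier.

Next I look at the geometry around C6. I read off an angle O5-C6-Br2 of 176° at the transition state. GFN2-xTB yielded the Wiberg bond orders and the charges. I want the bond orders now. The computed structure carries a C6-Br2 bond order of 0.57 at the saddle and an O5-C6 bond order of 0.32. The ring side has a C9-O5 bond order of 1.35.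

Now the lengths of the breaking bond. I set C6-Br2 at 1.97 Å at the reactant end of the path beside C6-Br2 at 2.36 Å in the transition structure. The forecast of 2.33 Å for C6-Br2 turned out 0.03 Å too short. For the forming bond, the optimised structures give O5-C6 of length 1.44 Å at the end of the path and O5-C6 at 2.04 Å in the transition state. The forecast of 1.98 Å for O5-C6 proved 0.06 Å too short. The potential stands in for ωB97M-V/def2-TZVPD.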